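`F/[CH:9]=[CH:3]/[CH:6]=[CH2:5].O=C(C(F)(F)F)[C:7]1=[CH:2]CCC1`

The bonds I have to make are C5-C7 and C9-C2, in the reaction `F/[CH:9]=[CH:3]/[CH:6]=[CH2:5].O=C(C(F)(F)F)[C:7]1=[CH:2]CCC1>>O=C(C(F)(F)F)[C@:7]12CCC[C@H:2]1[C@@H:9](F)[CH:3]=[CH:6][CH2:5]2`. On the left, the diene is a chain of four carbons, with fluorine on C9 and a methylene end at C5. Its partner is a five-membered carbon ring whose double bond is C7-C2, and C7 also carries a carbonyl group with a trifluoromethyl group on it. No bond is lost outright. C3-C9, C5-C6 and C7-C2 each drop to a single bond, and C6-C3 rises to a double bond. The product carries a new six-membered ring of C5, C6, C3, C9, C2 and C7, fused to the five-membered ring along C7-C2.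

The step drawn here, read from left to right, is a Diels-Alder reaction. The ring that holds the reacting double bond sits under the diene's two inner atoms, and the group on that ring's reacting carbon points away from them.

At the saddle point the reacting atoms form a ring of six atoms. The carbonyl group on C7 is s-cis there, with its oxygen on the same side of its bond to C7 as the double bond C7-C2. The saddle point and the minima on both sides were optimised at B3LYP-D3(BJ)/def2-SVP, and every other level here is a single point on those structures.

What I want to know is plain enough. How high is the climb to that saddle point, what is the reaction energy of the step, and how far do these numbers differ from level to level?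

The setting, unless another is named: electronic energy, B3LYP-D3(BJ)/def2-SVP, the gas phase, with a barrier measured from the separated molecules. For the climb, the calculation gives a barrier that comes to 9.6 kcal/mol in electronic energy above the separated molecules at B3LYP-D3(BJ)/def2-SVP in the gas phase. Across the whole step, the computed result is a reaction energy that comes to -39.4 kcal/mol in electronic energy between the separate, relaxed molecules of the two sides at B3LYP-D3(BJ)/def2-SVP in the gas phase.

Next I change the basis set alone, to B3LYP-D3(BJ)/def2-TZVP. The single point there yields a barrier that comes to 15.6 kcal/mol in electronic energy above the separated molecules at B3LYP-D3(BJ)/def2-TZVP//B3LYP-D3(BJ)/def2-SVP in the gas phase. From B3LYP-D3(BJ)/def2-SVP to B3LYP-D3(BJ)/def2-TZVP//B3LYP-D3(BJ)/def2-SVP the barrier, counted from the separated molecules, rises by 6.0 kcal/mol; both barriers are in electronic energy in the gas phase. For the whole step, the figure from the calculation is a reaction energy that comes to -30.1 kcal/mol in electronic energy between the separate, relaxed molecules of the two sides at B3LYP-D3(BJ)/def2-TZVP//B3LYP-D3(BJ)/def2-SVP in the gas phase.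

The third level keeps that basis set and takes another functional, M06-2X/def2-TZVP. Here the climb is computed as a barrier that comes to 16.9 kcal/mol in electronic energy above the separated molecules at M06-2X/def2-TZVP//B3LYP-D3(BJ)/def2-SVP in the gas phase. From B3LYP-D3(BJ)/def2-SVP to M06-2X/def2-TZVP//B3LYP-D3(BJ)/def2-SVP the barrier, counted from the separated molecules, rises by 7.3 kcal/mol; both barriers are in electronic energy in the gas phase. For the step as a whole, this single point returns a reaction energy that comes to -38.4 kcal/mol in electronic energy between the separate, relaxed molecules of the two sides at M06-2X/def2-TZVP//B3LYP-D3(BJ)/def2-SVP in the gas phase.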